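`CO[C:9]1=[N:8][C@H:3](c2c(F)c(F)c(F)c(F)c2F)[CH2:2]1`

Notes for later. One bond has to break here: C2-C3, in `CO[C:9]1=[N:8][C@H:3](c2c(F)c(F)c(F)c(F)c2F)[CH2:2]1>>CO[C:9](/[N:8]=[CH:3]\c1c(F)c(F)c(F)c(F)c1F)=[CH2:2]`. No new pair of atoms ends up bonded. As drawn, C2-C9 rises to a double bond, N8-C3 rises to a double bond, and C9-N8 drops to a single bond. As drawn, from left to right, this step is a four-electron ring opening of a 1-azetine.

Reading the left side: the ring has four members. Its atoms are C2, C3, N8 and C9, and the one double bond of the ring lies between C9 and N8. C9 carries the methoxy group. C3 carries the pentafluorophenyl ring and one hydrogen, and it is drawn as a stereocentre. C2 is the ring's methylene carbon. Reading the right side: the ring is gone and an open chain runs C2, C9, N8, C3, with a double bond at each end of it and a single bond in the middle. The methoxy group is still on C9, the aryl ring is still on C3, and C2 is now a methylene end.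

Now the path itself, and the conventions for it. The level is B3LYP-D3(BJ)/def2-SVP in the gas phase and the energies are given in electronic energy, unless something else is named; a barrier is counted from the minimum at the reactant end of the path. Also, by bond order is meant the Wiberg bond order in the IAO basis, by charge the IAO charge.

Take C2-C3 at the start of the stretch in which the bonds change: how long is it, and where does the energy stand? 1% into the stretch of the path in which the bonds change, the electronic energy at B3LYP-D3(BJ)/def2-SVP in the gas phase stands at 10.5 kcal/mol above the minimum at the reactant end of the path; C2-C3 is 1.69 Å long (bond order 0.92).

Where does the transition state lie? The transition state comes at 51% of the stretch of the path in which the bonds change. Judged by how far the bond changes have come, the transition state is central. How long is C2-C3 at the point of the stretch closest to that? 50% into the stretch of the path in which the bonds change, the electronic energy at B3LYP-D3(BJ)/def2-SVP in the gas phase stands at 36.9 kcal/mol above the minimum at the reactant end of the path; C2-C3 is 2.20 Å long (bond order 0.52). And where along the stretch does C2-C3 reach the middle of its change? C2-C3 is half changed at 50% of the stretch of the path in which the bonds change. The path runs in one stage.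

How high is the climb? The path has a barrier in electronic energy above the minimum at the reactant end of the path at B3LYP-D3(BJ)/def2-SVP in the gas phase that comes to 37.0 kcal/mol. Next to it stands a barrier in electronic energy above the minimum at the reactant end of the path at ωB97M-V/def2-TZVP//B3LYP-D3(BJ)/def2-SVP in the gas phase that comes to 43.1 kcal/mol.

The next thing to look at is C2-C3 at the far end of the stretch. 99% into the stretch of the path in which the bonds change, the electronic energy at B3LYP-D3(BJ)/def2-SVP in the gas phase stands at 18.1 kcal/mol above the minimum at the reactant end of the path; C2-C3 is 2.61 Å long (bond order 0.12). The point at 99% of that stretch is not the path's end: its energy stands 12.6 kcal/mol above the minimum at the product end of the path. The step has a reaction energy of 5.5 kcal/mol in electronic energy between the minima at the two ends of the path at B3LYP-D3(BJ)/def2-SVP in the gas phase.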